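`[c:1]1([cH:4]nc([n:9]1[CH3:6])NC(c1ccc(cc1)F)=O)-[c:10]1[c:8]([Br:7])ccc[cH:3]1`

The part that moves here is the C1-C10 bond, the one link between the two central aromatic rings of this compound: `[c:1]1([cH:4]nc([n:9]1[CH3:6])NC(c1ccc(cc1)F)=O)-[c:10]1[c:8]([Br:7])ccc[cH:3]1`. What happens here is a rotation around the bond between two aromatic rings, through the plane. C1 sits in an imidazole ring and C10 sits in a benzene ring, and no bond forms or breaks along the way, with start and end drawn alike. The rest of the molecule is an amide: its nitrogen stands on the imidazole carbon between the ring nitrogens, on the far side of that ring from the axis, and its carbonyl leads to a benzene ring with fluorine opposite the carbonyl. A neural network potential named OrbMol v2 yielded both energies and geometries. Of the four atoms beside the axis, C4 bears a hydrogen, N9 bears a methyl group, C3 bears a hydrogen and C8 bears a bromine.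

The drawing leaves some things open. How far do the rings stand out of line at each end, and how near to in line do they come on the way across? Which edge gets tight as they pass, and at what distance? How high is the climb, and do the two ends lie level?

In the flat form N9 lines up with C3, and C4 with C8. The twist of one ring against the other goes from about 65° in the starting form to 6° at the top of the barrier and to about 60° in the final form. At the top of the barrier the torsion angle N9-C1-C10-C8 comes to -172°. Now the two edges of the passage. On the edge where N9 faces C3, the closest contact at the top of the barrier is H6···H3 at 1.93 Å. Where C4 passes C8, H4···Br7 closes to 2.50 Å at the top of the barrier. The axis bond and one angle at C10 complete the picture. In the starting form C1-C10 is 1.47 Å, at the top of the barrier 1.48 Å, in the final form 1.47 Å. In the starting form the angle C1-C10-C3 is 120°, at the top of the barrier 121°, in the final form 119°. The potential was trained to match ωB97M-V with def2-TZVPD. The same calculations supply the energy profile along the turn. The zero is the first minimum, in gas-phase electronic energy. The passage takes a climb of 10.4 kcal/mol to the saddle point. The barrier rests on a single starting conformer. The end minus the start comes to 0.9 kcal/mol, and the two count as level. That covers the route set out above, one of the two ways the rings can pass each other. The passage with N9 facing C8 was not computed.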